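The bonds that have to be broken in `O=[C:5]1[CH2:2][C@@:7](c2c(F)c(F)c(F)c(F)c2F)(C(F)(F)F)[O:6]1>>O=[C:5]=[O:6].Fc1c(F)c(F)c([C:7](C(F)(F)F)=[CH2:2])c(F)c1F` are C2-C5 and C7-O6, and no bond forms between atoms that are apart in the reactant. The step drawn here, read from left to right, is a loss of carbon dioxide from a beta-lactone ([2+2] cycloreversion to an alkene). The reactant is a four-membered ring of C2, C5, O6 and C7. C5 is the carbonyl carbon of that ring, double-bonded to an oxygen outside the ring and singly bonded to O6 and C2. C2 is a methylene carbon with two hydrogens, lying between C5 and C7. C7 is a stereocentre whose four neighbours are O6, C2, the carbon of a trifluoromethyl group and a ring carbon of a pentafluorophenyl group, which has fluorine on each of its five other carbons. Cleaving C2-C5 and C7-O6 divides the four-membered ring into two pairs of atoms, C5 with O6 and C2 with C7. The pair C5 and O6, with the carbonyl oxygen, makes up carbon dioxide, in which O6-C5 rises to a double bond. The pair C2 and C7 makes up the alkene, in which C2-C7 rises to a double bond. C2 is the terminal methylene end of that alkene, and C7 is its other end, bearing the trifluoromethyl and pentafluorophenyl groups. The stereocentre drawn at C7 is gone in the alkene. Barriers are heights above the reactant at its lowest located minimum; the level is B3LYP-D3(BJ)/def2-SVP throughout, and the kind of energy is electronic; nothing was optimised in a solvent model: the gas-phase geometries are kept, and the energy in such a model is computed on them as they are. The barrier of this step is 41.6 kcal/mol in the gas phase, 39.2 kcal/mol in a conductor-like polarizable continuum model of acetonitrile; that makes a shift of -2.4 kcal/mol. Among the steps counted for the class, 172 in all, this change of medium moves the barrier by -4.1 kcal/mol in the median; -6.8 kcal/mol to -0.6 kcal/mol covers eight of ten steps; this step, itself counted, lies within that span. As for a further step of this class, the estimate of the barrier in the conductor-like model of acetonitrile is the value in the gas phase less 4.1 kcal/mol, plus or minus 3.5 kcal/mol, the farthest that the span runs from its median; the margin is on the shift alone, not on how true the continuum model is; at 3.5 kcal/mol the margin is over half of the median's 4.1 kcal/mol: the rule says which way the barrier shifts rather than how far. On the present step 41.6 kcal/mol less 4.1 kcal/mol comes out at 37.5 kcal/mol, while the conductor-like model of acetonitrile gives 39.2 kcal/mol, a distance of 1.7 kcal/mol, inside the margin; the barrier in the gas phase, left as it is, lies 2.4 kcal/mol from the value computed in the conductor-like model of acetonitrile. With the geometries unchanged, a better level, ωB97M-V/def2-TZVP, gives this step a gas-phase barrier of 49.9 kcal/mol.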